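In `O=[C:3]=[CH:1]/[CH:8]=[CH:4]\[CH:9]=[CH:6]\C1CCC1>>O=[C:3]1[CH:1]=[CH:8][CH:4]=[CH:9][C@H:6]1C1CCC1` the bond to be made is C3-C6, while C3-C1 drops to a single bond, C8-C4 drops to a single bond and C9-C6 drops to a single bond.

As drawn, from left to right, this step is a six-electron ring closure of a dienylketene to a cyclohexa-2,4-dienone.

The reactant is an open chain of six carbons in the order C3, C1, C8, C4, C9, C6, with an oxygen doubly bonded to C3 at one end. C3 is the central carbon of the ketene unit, with a double bond to that oxygen and another to C1. C1 and C9 stand cis across the C8-C4 double bond as drawn. At the other end of the chain, C6 carries one hydrogen and a cyclobutyl group. In the product, C1-C8 rises to a double bond and C4-C9 rises to a double bond. The same six carbons now form a six-membered ring, and C3 is its ketone carbon. C6 is a saturated ring carbon bonded to C3, C9, one hydrogen and the cyclobutyl group, and it is drawn as a stereocentre of one configuration.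

Every structure stays as optimised in the gas phase; a solvent model changes the energy alone; the zero of every barrier is the minimum at the reactant end of the path; the level is B3LYP-D3(BJ)/def2-SVP throughout, and the kind of energy is electronic. This step's barrier stands at 6.0 kcal/mol in the gas phase and at 5.8 kcal/mol in a conductor-like polarizable continuum model of toluene, a shift of -0.2 kcal/mol with the change of medium. In the class as counted, 67 steps, the shift of the barrier has -0.2 kcal/mol as its median and -0.3 kcal/mol to -0.1 kcal/mol as the span of eight in ten; this step is one of the counted; it lies within that span. Where a further step of this class comes in, its barrier in the gas phase less 0.2 kcal/mol stands for the one in the conductor-like model of toluene, plus or minus 0.1 kcal/mol (so far does the span reach from its median); such a margin leaves the continuum model's own error aside. Put to this step, the rule gives 6.0 kcal/mol less 0.2 kcal/mol, or 5.8 kcal/mol: to the tenth the barrier computed in the conductor-like model of toluene; the barrier in the gas phase, left as it is, lies 0.2 kcal/mol from the value computed in the conductor-like model of toluene.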